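You asked: when `CC#[N+][S-]` meets `C=C(C)c1cccnc1`, which end of one molecule bonds to which end of the other, and how high is the barrier each way?

Let us begin with what the drawings show. In `C[C:9]#[N+:5][S-:3]` a chain runs from S3 through N5 to C9, and C9 carries a methyl group. S3 has the formal negative charge and N5 the formal positive one. In `C[C:6](c1cccnc1)=[CH2:1]` the double bond joins C6 to C1. C6 carries a methyl group and a pyridyl ring, which makes it the substituted carbon, while C1 is a bare methylene end.

There are two ways for these ends to meet. On the path called substituted carbon at carbon, C9-C6 and S3-C1 form, giving `C[C:9]1=[N:5][S:3][CH2:1][C@@:6]1(C)c1cccnc1`. On the path called substituted carbon at sulfur, C9-C1 and S3-C6 form, giving `C[C:9]1=[N:5][S:3][C@:6](C)(c2cccnc2)[CH2:1]1`. Each product is drawn with a five-membered ring. On both paths C6-C1 drops to a single bond and C9-N5 drops to a double bond. The two paths differ only in which partner each end of the chain receives.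

What might one expect from the structures alone? The forecaster reasoned that S3 would be the large, soft end and that C9 would be the electrophilic end. It reasoned that C1 would be the more exposed and more nucleophilic alkene carbon. It thought that any positive charge would sit comfortably on C6. The forecaster argued that pairing C1 with C9 would give the better orbital match. It judged that bonding S3 to C6 would cost little because sulfur would form a long bond. The forecaster reasoned that C9 would have to approach the fully substituted C6 head-on on the other path, and that this approach would carry a penalty. The forecaster expected that the substituted carbon at sulfur path would have the lower barrier, and that the gap would be clear and would come mainly from C6 in the rival transition state.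

The level is ωB97M-V/def2-TZVP//B3LYP-D3(BJ)/def2-SVP in the gas phase and the energies are given in electronic energy, unless something else is named; a barrier is counted from the separated molecules. As to the two barriers, the blind forecast that the substituted carbon at sulfur path would have the lower barrier does not hold: the barrier in electronic energy above the separated molecules at ωB97M-V/def2-TZVP//B3LYP-D3(BJ)/def2-SVP in the gas phase on the substituted carbon at sulfur path, 9.9 kcal/mol, is higher than that on the substituted carbon at carbon path, 8.6 kcal/mol. Turning to the size of the gap: the blind forecast of 3.5 kcal/mol for the gap by which the substituted carbon at sulfur path would lie below the other, both barriers taken in electronic energy above the separated molecules at ωB97M-V/def2-TZVP//B3LYP-D3(BJ)/def2-SVP in the gas phase, came out 4.8 kcal/mol too large.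

Now let us state the result plainly. The barrier in electronic energy above the separated molecules at ωB97M-V/def2-TZVP//B3LYP-D3(BJ)/def2-SVP in the gas phase of the substituted carbon at carbon path lies 1.3 kcal/mol below that of the substituted carbon at sulfur path. Of the two routes, the substituted carbon at carbon path is favoured over the substituted carbon at sulfur path, of the paths computed. That verdict belongs to ωB97M-V/def2-TZVP, and the levels tried part ways on which path they name. For comparison, the barrier in electronic energy above the separated molecules at B3LYP-D3(BJ)/def2-SVP in the gas phase on the substituted carbon at sulfur path, 3.7 kcal/mol, and that on the substituted carbon at carbon path, 4.1 kcal/mol, are about the same. For the two products, the reaction energy in electronic energy between the separate, relaxed molecules of the two sides at ωB97M-V/def2-TZVP//B3LYP-D3(BJ)/def2-SVP in the gas phase on the substituted carbon at sulfur path, -48.0 kcal/mol, and that on the substituted carbon at carbon path, -47.7 kcal/mol, are about the same.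

How do the two transition states compare? To answer that we need bond orders and charges, and charges are IAO charges and bond orders are Wiberg bond orders in the IAO basis, at B3LYP-D3(BJ)/def2-SVP. The transition state is early in both paths. Look next at the two forming bonds on each path. The mean share of their change in bond order that the two forming bonds have made at the transition state of the substituted carbon at sulfur path, 26%, is smaller than that at the transition state of the substituted carbon at carbon path, 32%. Then comes the balance between those two bonds: the synchronicity at the transition state of the substituted carbon at sulfur path, 0.80, is smaller than that at the transition state of the substituted carbon at carbon path, 0.91.

Charges are the other thing to compare, atom by atom. At the carbon of the chain, the charge on C9 at the transition state of the substituted carbon at sulfur path, 0.12 e, and that at the transition state of the substituted carbon at carbon path, 0.13 e, are about the same. The alkene carbons carry -0.32 e on C1 at the transition state of the substituted carbon at sulfur path and 0.04 e on C6. The same two atoms on the rival route carry -0.28 e on C1 at the transition state of the substituted carbon at carbon path and -0.03 e on C6. At the sulfur atom, the charge on S3 at the transition state of the substituted carbon at sulfur path, -0.03 e, is more negative than that at the transition state of the substituted carbon at carbon path, 0.04 e.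

Does the charge on S3 at the transition state go along with the barrier?

In this pair the lower barrier in electronic energy above the separated molecules at ωB97M-V/def2-TZVP//B3LYP-D3(BJ)/def2-SVP in the gas phase goes with the more positive charge on S3 at the transition state.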